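`Fc1ccc([C@@H:6]([C:5]#[CH:1])[O:7][CH:4]=[CH2:9])cc1`

Notes to self on the propargyl vinyl ether step. The ring of atoms in which the bonds change is C1, C5, C6, O7, C4, C9: at the saddle point the reacting atoms form a ring of six atoms. The starting material is `Fc1ccc([C@@H:6]([C:5]#[CH:1])[O:7][CH:4]=[CH2:9])cc1`. C6 carries the fluorophenyl ring, the alkyne C5-C1 and the oxygen O7; O7 carries the vinyl group C4-C9. The product is `Fc1ccc([CH:6]=[C:5]=[CH:1][CH2:9][CH:4]=[O:7])cc1`.

Reading the bonds off the drawings: C9-C1 forms, joining the vinyl end to the alkyne end. O7-C6 breaks. C4-O7 rises to a double bond, which gives the aldehyde. C6-C5 rises to a double bond. C9-C4 drops to a single bond. C5-C1 drops to a double bond, so C6, C5 and C1 end up as an allene. The fluorophenyl ring stays on C6 throughout and takes no part in the bond changes.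

The saddle point and the minima on both sides were optimised at B3LYP-D3(BJ)/def2-SVP in the gas phase; each other level is a single point on those structures. What I want to keep for later: how high is the barrier at each level? How far does the number differ once the level is swapped? What does the reaction energy come to?

Convention for everything below: energies are given in electronic energy at B3LYP-D3(BJ)/def2-SVP in the gas phase, unless something else is named, and a barrier is counted from the reactant at its lowest located minimum.

Barriers, all levels side by side: with the saddle point and the minima on both sides kept as optimised at B3LYP-D3(BJ)/def2-SVP, the barrier in electronic energy above the reactant at its lowest located minimum in the gas phase comes to 23.6 kcal/mol at B3LYP-D3(BJ)/def2-SVP, 22.5 kcal/mol at B3LYP/6-31G(d), 24.8 kcal/mol at B3LYP/def2-SVP and 30.0 kcal/mol at ωB97M-V/def2-TZVP.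

Now the reaction energies, same order of levels. At the geometry's own level the calculation finds a -30.2 kcal/mol reaction energy in electronic energy between the separate, relaxed molecules of the two sides at B3LYP-D3(BJ)/def2-SVP in the gas phase. Next comes a -32.5 kcal/mol reaction energy in electronic energy between the separate, relaxed molecules of the two sides at B3LYP/6-31G(d)//B3LYP-D3(BJ)/def2-SVP in the gas phase. Then there is a -31.3 kcal/mol reaction energy in electronic energy between the separate, relaxed molecules of the two sides at B3LYP/def2-SVP//B3LYP-D3(BJ)/def2-SVP in the gas phase. The remaining single point yields a -25.7 kcal/mol reaction energy in electronic energy between the separate, relaxed molecules of the two sides at ωB97M-V/def2-TZVP//B3LYP-D3(BJ)/def2-SVP in the gas phase.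

Finally the shifts of the barrier against the geometry's own level. For the same method with the dispersion term left off, going from B3LYP-D3(BJ)/def2-SVP to B3LYP/def2-SVP//B3LYP-D3(BJ)/def2-SVP, in electronic energy in the gas phase, raises the barrier, counted from the reactant at its lowest located minimum, by 1.2 kcal/mol. For the remaining level, going from B3LYP-D3(BJ)/def2-SVP to ωB97M-V/def2-TZVP//B3LYP-D3(BJ)/def2-SVP, in electronic energy in the gas phase, raises the barrier, counted from the reactant at its lowest located minimum, by 6.4 kcal/mol.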